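`CC(C)c1onc(-c2c(Cl)cccc2Cl)c1COc1ccc(-c2ccc3oc([C:2](=O)[O-:9])cc3c2)cc1.C=C[CH2:8][Br:7]`

At the saddle point of this step, how far does C8 stand from O9 and from Br7, and what does that arrangement cost? Look at the drawn reaction: `CC(C)c1onc(-c2c(Cl)cccc2Cl)c1COc1ccc(-c2ccc3oc([C:2](=O)[O-:9])cc3c2)cc1.C=C[CH2:8][Br:7]>>C=C[CH2:8][O:9][C:2](=O)c1cc2cc(-c3ccc(OCc4c(-c5c(Cl)cccc5Cl)noc4C(C)C)cc3)ccc2o1.[Br-:7]`. As drawn, from left to right, this step is a displacement of halide from an alkyl halide by a carboxylate.

Which bonds have to change? O9-C8 forms and C8-Br7 breaks. What sits on the reacting atoms? As drawn, O9 carries the formal negative charge of the carboxylate, and its carbon, C2, is attached to a ring carbon beside the ring oxygen of a fused ring system. C8 is a methylene carbon joined to Br7 and to the vinyl group. The isopropyl group, the dichlorophenyl ring and the ether link are drawn the same on both sides of the arrow.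

What lengths can you set the saddle point against? The allyl bromide has a C8-Br7 distance of 1.97 Å at the reactant end of the path. On the other side of the arrow, the ester has an O9-C8 distance of 1.45 Å at the product end of the path.

Now look at the saddle point itself, at the three atoms O9, C8 and Br7. It shows lengths of 2.00 Å for O9-C8 and 2.55 Å for C8-Br7 at the transition state, with an angle O9-C8-Br7 of 164° at the transition state.

Bond orders are Wiberg bond orders from GFN2-xTB and charges are GFN2-xTB charges, on the potential's geometries. How far has each bond changed at the saddle point? The calculation has an O9-C8 bond order of 0.32 at the transition state and a C8-Br7 bond order of 0.43. Beside them stands the bond from O9 to its carbon, with a C2-O9 bond order of 1.33.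

Which partner gives electrons? The substrate has given up charge at the transition state, and the allyl bromide has taken up charge at the transition state.

And what is the height of the climb? Structures and energies are those of the neural network potential OrbMol v2, which imitates ωB97M-V/def2-TZVPD; only one starting conformer was followed. Here the level is OrbMol v2 in the gas phase, energies are told in free energy (low modes after Grimme, 1 atm) and a barrier is measured from the complex of the two partners, save where something else is named. For this step the calculation arrives at a barrier that comes to 16.5 kcal/mol.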